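Groups first, reading off `C[C:7]([C-:3](C#N)[N+:4](c1ccoc1)=[CH2:1])=[O:5]>>C[C:7]1=[C:3](C#N)[N:4](c2ccoc2)[CH2:1][O:5]1`. N4 carries a furan ring and the methylene end C1; next door, C3 carries the cyano group and the acetyl carbon C7, and C7 holds the methyl group and O5. Formal charges as drawn: plus on N4, minus on C3.

The step drawn here, read from left to right, is a ring closure of an acyl azomethine ylide to a 4-oxazoline.

The product has a five-membered ring. C1-O5 forms and closes it. C3-C7 rises to a double bond, C7-O5 drops to a single bond, and N4-C1 drops to a single bond.

Open points for me: how close do C1 and O5 get at the saddle point, how far has the new bond come there, and what happens to the charge on those two atoms? Then, how high is the climb, and where does the step end?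

Note for later: the bond orders are of Wiberg's kind, in the IAO basis and the charges are IAO charges, at B3LYP-D3(BJ)/def2-SVP.

The optimised saddle point has a single imaginary frequency of 255i cm-1. Its geometry shows a C1-O5 distance of 2.07 Å at the transition state, set beside a C1-O5 distance of 1.45 Å at the product end of the path.

How far has the new bond come? C1-O5 stands at 31% of its change in bond order at the transition state, with C1-O5 with a bond order of 0.36. Around the ring, the calculation has C3-C7 with a bond order of 1.32, N4-C1 with a bond order of 1.42 and C7-O5 with a bond order of 1.47. This is an early transition state, and along the path the bonds change in one stage.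

Now the charges at the two ends of the new bond. The methylene end pairs a charge of -0.19 e on C1 at the reactant end of the path with a charge of -0.03 e on C1 at the transition state. The oxygen end pairs a charge of -0.47 e on O5 at the reactant end of the path with a charge of -0.44 e on O5 at the transition state.

On to the energies: what follows is free energy (harmonic, 1 M) at B3LYP-D3(BJ)/def2-TZVP on geometries from B3LYP-D3(BJ)/def2-SVP in the gas phase, with each barrier counted from the minimum at the reactant end of the path, wherever nothing else is named. The calculation gives a barrier of 6.0 kcal/mol above the minimum at the reactant end of the path, in free energy (harmonic, 1 M) at B3LYP-D3(BJ)/def2-TZVP//B3LYP-D3(BJ)/def2-SVP in the gas phase. The step closes with a -5.9 kcal/mol reaction energy between the minima at the two ends of the path, in free energy (harmonic, 1 M) at B3LYP-D3(BJ)/def2-TZVP//B3LYP-D3(BJ)/def2-SVP in the gas phase.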